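In `O(C)c1c[n:1]c2c(ccc(c2c1O)OC)OC.C[CH2:6][Br:7]>>O(C)c1c(c2c(c(OC)ccc2OC)[n+:1](c1)[CH2:6]C)O.[Br-:7]` the bonds to be made and broken are N1-C6, which forms, and C6-Br7, which breaks. In kind, the step is a displacement of halide from an alkyl halide by the ring nitrogen of a pyridine-type ring. The substrate is a fused system of two six-membered rings, carrying three methoxy groups and one hydroxyl group. In the substrate N1 is a ring atom with two ring neighbours; in the bromoethane C6 is the methylene carbon, bonded to Br7 and to a methyl group. In the product N1 bears the ethyl group through C6 and a formal positive charge, and Br7 stands apart as bromide.

How high is the barrier of this step? Is that height one number, or does it change with the kind of energy quoted and with the zero of the count? For the numbers that answer these questions, the zero is the separate molecules, with gas-phase electronic energy, unless said otherwise. The neural network potential OrbMol v2 yielded both energies and geometries. The step has a barrier that comes to 26.4 kcal/mol in electronic energy above the separated molecules. The path was followed from a single initial conformer.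

The vibrations enter next, and with them a different kind of energy. The treatment of low modes after Grimme gives each vibration an entropy between that of a harmonic oscillator and that of a free rotor, closer to the rotor the softer the vibration, while zero-point energy and enthalpy stay harmonic. Free energy (Grimme's treatment of low modes, 1 atm and 298 K) instead of electronic energy raises the barrier counted from the separated molecules by 13.2 kcal/mol. The saddle point then stands at a barrier that comes to 39.6 kcal/mol in free energy above the isolated molecules.

From where is the barrier counted? For two partners there are two zeros to choose from, and the saddle point itself is the same for both. With the second zero this step shows a barrier that comes to 33.1 kcal/mol in electronic energy above the two partners' complex. From the two partners' complex the electronic barrier is 6.7 kcal/mol higher than from the separated molecules. The same saddle point, quoted once more with this zero, carries a barrier that comes to 34.1 kcal/mol in free energy above the partners' complex. The potential mimics ωB97M-V/def2-TZVPD.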